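Consider `C=[CH:8][C:9](N)=O.N[NH:4]N>>C=[CH2:8].N[C:9](=O)[N:4](N)N` as the first reaction and `C#[C:2][C:1](C)=O.C=[CH:12][NH2:5]>>C[C:1](=O)[NH2:5].C#[C:2][CH:12]=C` as the second reaction. How do the barriers of the exchange between acrylamide and triazane and of the exchange between butynone and vinylamine stand to each other, in electronic energy on one hand and in free energy on the other?

The first reaction starts from two open-chain molecules. Acrylamide carries a vinyl group and an amino group on one carbonyl carbon, and the labels mark two atoms in it: C9 is the carbonyl carbon, and C8 is the inner carbon of the vinyl group, the one attached to C9 and bearing one hydrogen. The partner is triazane, a chain of three nitrogens. Its central nitrogen, N4, holds two amino groups and the named hydrogen H4. The terminal methylene of the vinyl group, the oxygen and the amino group on C9 all keep their places from the left of the scheme to the right.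

Four bonds change. Two of them break: N4-H4, which detaches the hydrogen from the central nitrogen, and C9-C8, which separates the vinyl group from the carbonyl carbon. Two of them form: H4-C8, the new bond that places the hydrogen on the vinyl carbon, and N4-C9, the new bond that ties the central nitrogen to the carbonyl carbon.

On the right of the scheme stand two molecules that were absent on the left. C8 now bears the former H4 in place of C9, and the vinyl group has become ethene. C9 now bears N4 in place of C8: with its oxygen, its original amino group and the incoming nitrogen it is the carbon of a urea, and one of the two nitrogens of that urea, N4, still carries the two amino groups that it carried in triazane. Seen from the carbonyl carbon, the scheme trades a carbon substituent for a nitrogen substituent. Seen from triazane, the hydrogen on the central nitrogen trades places with the carbonyl group. The carbon-carbon double bond and the carbon-oxygen double bond drawn on the left both stand again on the right. A ring of four atoms links N4, H4, C8 and C9 at the transition state, and H4 is one corner of that ring, with N4 and C8 as its neighbours there.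

The second reaction also starts from two open-chain molecules. Butynone carries a methyl group and an ethynyl group on its carbonyl carbon: C1 is that carbonyl carbon, and C2 is the inner carbon of the triple bond, attached to C1. The terminal carbon of the triple bond keeps its one hydrogen. The partner is vinylamine, in which the inner vinyl carbon C12 bears one hydrogen and the nitrogen N5, and N5 bears two hydrogens of its own.

Here too four bonds change. Two of them break: C1-C2, which separates the ethynyl group from the carbonyl carbon, and N5-C12, which separates the amino group from the vinyl group. Two of them form: C2-C12, a new bond between the ethynyl carbon and the vinyl carbon, and C1-N5, a new bond between the carbonyl carbon and the nitrogen.

The right side holds acetamide and a chain of four carbons with a triple bond at one end and a double bond at the other. C1 keeps its methyl group and its oxygen and now bears N5 in place of C2: the ketone has become an amide. N5 arrives there with both its hydrogens. C2 now bears C12 in place of C1. The triple bond, the carbon-carbon double bond and the carbon-oxygen double bond all stand again on the right. A ring of four atoms links C1, C2, C12 and N5 at the transition state. Every hydrogen in the drawing stays on the atom that bore it on the left.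

Side by side, the two schemes share a form. Each has a carbonyl carbon that gives up a bond to carbon and takes up a bond to nitrogen. Each has a nitrogen that gives up one substituent and joins that carbonyl carbon. In each, the group that leaves the carbonyl carbon ends bonded to what the nitrogen gave up: the vinyl group picks up a hydrogen in the first reaction, and the ethynyl group picks up a vinyl group in the second. Each reaction pairs a carbonyl partner of five heavy atoms with a nitrogen partner of three.

Much else differs. The first reaction holds four nitrogens in all, three of them in a chain; the second holds a single nitrogen and a triple bond. The carbonyl carbon bears an amino group throughout the first reaction and a methyl group throughout the second. The first reaction ends in a urea and a hydrocarbon of two carbons; the second ends in an amide and a hydrocarbon of four carbons. Counting bonds to hydrogen off the drawings gives five in acrylamide, five in triazane, four in butynone and five in vinylamine.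

Among the points at which the two drawings part, one concerns the atoms at the changing bonds: in the first reaction a hydrogen is among the atoms whose bonds form or break, in the second reaction none is; both start from two molecules and end as two; the two are paired because their electronic barriers lie within 5.0 kcal/mol, their heavy atoms within three, they share no molecule and are not of one class.

The level is ωB97M-V/def2-TZVP on geometries from B3LYP-D3(BJ)/def2-SVP in the gas phase throughout; each barrier is counted from the separated molecules. A frequency calculation at B3LYP-D3(BJ)/def2-SVP gives the zero-point and thermal terms; the temperature is 298.15 K. The barrier of the first reaction, kind by kind, in kcal/mol: 69.6 (electronic energy), 66.6 (with zero-point energy), 66.2 (enthalpy), 78.5 (free energy, harmonic, 1 atm), 77.0 (free energy, low modes after Grimme, 1 M). For the second reaction, in kcal/mol: 69.7 in electronic energy, 70.8 with zero-point energy, 69.8 as an enthalpy, 83.4 as a free energy (harmonic, 1 atm), 81.6 as a free energy (low modes after Grimme, 1 M).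

Each scheme has two molecules on its left side, and the four reacting atoms of each come from both of them. From 1 atm to 1 M both free-energy barriers fall by 1.9 kcal/mol at 298.15 K (RT ln 24.46): in each reaction two molecules become one saddle point. Apart from the standard state, the last step moves the first reaction's barrier by +0.4 and the second's by +0.1 kcal/mol: the low modes' treatment after Grimme.

In electronic energy the two barriers lie within 1.0 kcal/mol of each other; in free energy (low modes after Grimme, 1 M) the second reaction's is the higher by 4.6 kcal/mol. Step by step, the first reaction's barrier less the second's changes by -4.1 with zero-point energy, by +0.6 on the way to enthalpy, by -1.3 on the way to free energy and by +0.3 kcal/mol in the last step: together -4.5 kcal/mol, from -0.1 kcal/mol in electronic energy to -4.6 kcal/mol in free energy (low modes after Grimme, 1 M); a plus raises the first reaction's barrier against the second's. No other step moves the gap as far as zero-point energy does; in 81 of every 100 pairs of this kind (a hydrogen at the changing bonds in one reaction alone; both from two molecules to two) drawn as this one is, computed alike, in which one step leads at all, the same step leads; what zero-point energy gives, the step to enthalpy takes back in part. Adding zero-point energy moves the first reaction's barrier by -3.0 and the second reaction's by +1.1 kcal/mol: the first reaction's step is the lower by 4.1 kcal/mol.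

In triazane, N4-H4 is the bond between the central nitrogen and the hydrogen that ends on C8, and it breaks in the scheme with acrylamide. The first reaction has ten modes above 2,500 cm-1 in the two separate molecules and nine at the saddle point; the second has nine and nine; in both the first count equals the number of bonds to hydrogen atoms; N4-H4, the one bond to hydrogen that breaks in the first reaction, stands beside one such mode that is missing at its saddle point; the second reaction has no bond to hydrogen that breaks and keeps every such mode.

The hydrogens in both drawings sit on carbon and on nitrogen, and their stretches stand apart from everything else: the modes above 2,500 cm-1 move the first reaction's barrier by -5.5 and the second's by -0.5 kcal/mol: the first reaction's part is the lower by 5.0 kcal/mol; all other modes together move the first's by +2.5 and the second's by +1.6 kcal/mol.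

For the pair drawn at the start, acrylamide with triazane beside butynone with vinylamine, as in 88 of 100 pairs of this kind, the reaction with a hydrogen among the atoms whose bonds form or break has the lower zero-point step; this share is counted over all pairs of the kind, and asks only which zero-point step is the lower. Stretches of bonds to hydrogen make up the modes above 2,500 cm-1; the first reaction's saddle point has one such stretch fewer than the two separate molecules, that of the bond to hydrogen that breaks, and that stretch's zero-point energy comes off the barrier; of the 5.0 kcal/mol that the modes above 2,500 cm-1 put between the two zero-point steps, all other modes together take back 0.9 kcal/mol.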